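`CCC/[C:5](C)=[S+:2]/[O-:8].N#CC[C:4]#[CH:7]`

On one partner, C5 carries a propyl group and a methyl group and is double-bonded to S2, which bears a formal positive charge and is joined to O8, with its formal negative charge. On the other partner, the triple bond runs from C4, which carries a cyanomethyl group, to C7, a terminal carbon with one hydrogen. The step as drawn is `CCC/[C:5](C)=[S+:2]/[O-:8].N#CC[C:4]#[CH:7]>>CCC[C@@:5]1(C)[S:2][O:8][C:4](CC#N)=[CH:7]1`. Two bonds form, C5-C7 and O8-C4, and a ring of five atoms closes, made of C5, S2, O8, C4 and C7. C5-S2 drops to a single bond, and C7-C4 drops to a double bond. The step drawn here, read from left to right, is a 1,3-dipolar cycloaddition of a sulfine (a thiocarbonyl oxide) to an alkyne. This sulfine has two forms, and this step starts from the one with the larger group on carbon across from the oxygen; its barrier and reaction energy count from that form alone.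

How high is the barrier of this step? From which starting point is it counted, and what becomes of the number when the level of theory changes? For what follows, the level is ωB97M-V/def2-TZVP//B3LYP-D3(BJ)/def2-SVP in the gas phase, the energies are given in electronic energy and a barrier is counted from the separated molecules, unless something else is named. For the saddle point between these two ends, the calculation finds a barrier of 21.4 kcal/mol at ωB97M-V/def2-TZVP//B3LYP-D3(BJ)/def2-SVP in the gas phase, in electronic energy, above the separated molecules.

The two partners also form a complex, and this minimum at the reactant end of the path is a starting point of its own. The same saddle point stands at a barrier of 29.4 kcal/mol at ωB97M-V/def2-TZVP//B3LYP-D3(BJ)/def2-SVP in the gas phase, in electronic energy, above the complex of the two partners. How far apart do the two zeros lie at the level of the geometries? Counted from the complex of the two partners the barrier in electronic energy at B3LYP-D3(BJ)/def2-SVP in the gas phase is 11.5 kcal/mol higher than counted from the separated molecules. One caution: in a basis of this size each partner borrows the other's basis functions once the two are close, which lowers the complex and the transition state by a few kcal/mol against the separated molecules (basis-set superposition).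

A further question concerns the level alone: what happens to the barrier when the structures stay fixed and only the method of the energy changes? In the calculation, one set of structures, the saddle point and the minima on both sides as optimised at B3LYP-D3(BJ)/def2-SVP, gives a barrier in electronic energy above the separated molecules in the gas phase of 11.6 kcal/mol at B3LYP-D3(BJ)/def2-SVP, 11.0 kcal/mol at B3LYP-D3(BJ)/6-31G(d), 19.2 kcal/mol at ωB97X-D/6-311+G(d,p) and 21.4 kcal/mol at ωB97M-V/def2-TZVP. Two of these values can be set against the level of the geometries. Going from B3LYP-D3(BJ)/def2-SVP to B3LYP-D3(BJ)/6-31G(d)//B3LYP-D3(BJ)/def2-SVP, in electronic energy in the gas phase, moves the barrier, counted from the separated molecules, by 0.6 kcal/mol: the two values count as about the same. In the second comparison, going from B3LYP-D3(BJ)/def2-SVP to ωB97X-D/6-311+G(d,p)//B3LYP-D3(BJ)/def2-SVP, in electronic energy in the gas phase, raises the barrier, counted from the separated molecules, by 7.6 kcal/mol.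

Where does the step lead? The path ends with a -43.6 kcal/mol reaction energy at ωB97M-V/def2-TZVP//B3LYP-D3(BJ)/def2-SVP in the gas phase, in electronic energy, between the minima at the two ends of the path. The level of the geometries returns a -51.1 kcal/mol reaction energy at B3LYP-D3(BJ)/def2-SVP in the gas phase, in electronic energy, between the minima at the two ends of the path.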